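Which bonds change in this step, how high is its barrier, and what does that barrier say for a next step of its class?

In the reaction `[H]/N=[CH:9]\[C:4](=N/[H])[CH:2](O)[CH:5]=O>>N=[C:4]=[CH:2]O.[H]/N=[CH:9]\[CH:5]=O`, C4 bears an imine nitrogen and is bonded to C9 and C2; C9 bears a second imine nitrogen and one hydrogen; C2 bears a hydroxyl group and one hydrogen and stands between C4 and C5; C5 is the carbon of an aldehyde group, with its oxygen and one hydrogen. What is called its class here: steps of two public data sets, computed anew, whose bonds form, break and change in order between the same elements and in the same pattern as this one's.

The reactant `[H]/N=[CH:9]\[C:4](=N/[H])[CH:2](O)[CH:5]=O` is an open chain of four carbons, running C9, C4, C2, C5, with the two imine groups on neighbouring carbons at one end and the aldehyde group at the other. The hydroxyl-bearing carbon stands between these groups. The molecule holds no ring and no formal charge. All four reacting atoms are carbons. Both nitrogens and both oxygens stay on their carbons, and every bond to hydrogen stays as drawn.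

Two carbon-carbon bonds break and one forms. C2-C5 breaks, which takes the aldehyde carbon off the chain. C4-C9 breaks, which takes C9 and its imine group off C4. The new bond C5-C9 joins these two detached carbons. C2-C4 rises to a double bond.

One molecule gives two. The first product, `N=[C:4]=[CH:2]O`, is a ketenimine: C4 now bears a double bond to its nitrogen and a double bond to C2. The second product, `[H]/N=C\C=O`, is a two-carbon molecule with an imine group at one end and an aldehyde group at the other. At the saddle point the reacting atoms form a ring of four atoms.

Both barriers are electronic energies in the gas phase, counted from the minimum at the reactant end of the path, on geometries from B3LYP-D3(BJ)/def2-SVP. Between B3LYP/def2-SVP and B3LYP-D3(BJ)/def2-SVP this step's barrier moves by -0.6 kcal/mol: from 79.3 kcal/mol to 78.7 kcal/mol. The class's own record, 413 steps computed alike: a median move of -0.5 kcal/mol, eight of ten from -1.3 kcal/mol to +0.1 kcal/mol: this step lies inside that span. A small median move, -0.5 kcal/mol: what counts on a next step of this class computed alike is the allowance, 0.8 kcal/mol around the barrier at B3LYP/def2-SVP with the median added: it held in eight of ten or more of these steps. For this step too the sum came within the allowance: 78.8 kcal/mol, 0.1 kcal/mol from its barrier at B3LYP-D3(BJ)/def2-SVP; without the median added the miss is 0.6 kcal/mol; this step is itself among the 413 steps counted.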